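`Cl[C:3]#[N+:1][O-:6].COC(=O)[C:4]1=[CH:8]CCC1=O`

Two bonds have to be made here: C3-C4 forms and O6-C8 forms. In the same step C4-C8 drops to a single bond, and C3-N1, drawn as a triple bond, drops to a double bond. Nothing leaves either molecule, and every atom of both reactants is still present in the product.

One reactant is `Cl[C:3]#[N+:1][O-:6]`, an unbranched chain of four non-hydrogen atoms. A chlorine sits at one end on C3, which is triply bonded to N1, and N1 is singly bonded to the terminal O6. As drawn, N1 carries a formal positive charge and O6 a formal negative charge. C3 has no hydrogen, and the chlorine is its one substituent.

The other reactant is `COC(=O)[C:4]1=[CH:8]CCC1=O`, a five-membered ring of carbon atoms with one ring double bond and one ketone group. C4 is a double-bond carbon with no hydrogen. It carries the ester group, a methyl ester, and its ring neighbour on the far side from C8 is the ketone carbon. C8 carries one hydrogen, and its other ring neighbour is a methylene carbon. A second methylene carbon links that one to the ketone carbon.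

The product is `COC(=O)[C@:4]12C(=O)CC[C@H:8]1[O:6][N:1]=[C:3]2Cl`, in which two five-membered rings share the atoms C4 and C8. The new ring runs through C3, N1, O6, C8 and C4, and the formal charges of the chain are gone. The chlorine stays on C3, now a ring carbon. The ester group stays on C4, which now carries no double bond and has four non-hydrogen neighbours. C8 keeps its hydrogen. The carbon ring survives with its ketone group and both methylene carbons, and C4 and C8 are drawn as stereocentres.

As drawn, this reaction is a 1,3-dipolar cycloaddition of a nitrile oxide to an alkene; a card of that class is counted over 31 such reactions that we have computed ourselves, each with a path that joins its two ends; all of them pair a nitrile oxide with a cyclic enone, come from parent structures in which the group on the nitrile oxide's carbon and the group on the double-bond carbon beside the carbonyl carbon of the cyclopentenone are varied, and have 13 to 17 non-hydrogen atoms in all. Energies are electronic energies at ωB97M-V/def2-TZVP//B3LYP-D3(BJ)/def2-SVP in the gas phase; a barrier counts from the separated molecules. On the card the middle eight tenths of the barriers run from 7.8 kcal/mol to 14.8 kcal/mol, around a median of 11.9 kcal/mol. How far such an estimate carries, the members show: left out in turn and given the median of the others, they are missed by 2.2 kcal/mol on the mean; for 58% of them the estimate lies within two kcal/mol. Made without this reaction, the estimate is 11.9 kcal/mol. The barrier from the calculation itself is 6.0 kcal/mol. That lies under the lower end of the span of the card's middle eight tenths. The estimate came out 5.9 kcal/mol too high, a miss larger than the card's mean error of 2.2 kcal/mol. At the saddle point, for C3-C4 eight of ten of the card's reactions have 2.10 Å to 2.29 Å, the card estimates 2.20 Å, and the calculation gives 2.30 Å; for O6-C8 eight of ten of the card's reactions have 2.11 Å to 2.58 Å, the card estimates 2.41 Å, and the calculation gives 2.21 Å. The saddle point is early, judged by how far the bond changes have come.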